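Question: for the step `C[Si](C)(C)[C:1](C)=[N+:6]=[N-:2].Cl[C:8]#[CH:3]>>C[Si](C)(C)[C@:1]1(C)[N:6]=[N:2][C:8](Cl)=[CH:3]1`, which bonds have to be made and broken, what sits at the reacting atoms, and where does the barrier of this step stand between two kinds of calculation?

The step drawn here, read from left to right, is a 1,3-dipolar cycloaddition of a diazo compound to an alkyne.

Two bonds have to be made: C1-C3 and N2-C8. None has to be broken outright, and every atom of both molecules ends up in the one product. C1-N6 drops to a single bond. C3-C8 drops from a triple to a double bond. N6-N2 is drawn as a double bond on both sides of the arrow.

The diazo compound has a carbon, C1, that carries a methyl group and a trimethylsilyl group. A double bond joins C1 to N6, which bears the positive formal charge, and N6 is joined to the terminal atom N2, which bears the negative one. The partner is chloroethyne: C8 carries the chlorine atom, C3 carries the hydrogen atom, and a triple bond joins the two. The new bonds pair the ends in one way, the substituted diazo carbon C1 with the hydrogen-bearing C3, and the terminal N2 with the chlorine-bearing C8. At the saddle point the reacting atoms C1, N6, N2, C8 and C3 form a ring of five atoms.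

The product holds a new five-membered ring with no formal charges. In it C1 is a saturated stereocentre bearing the methyl group, the trimethylsilyl group, N6 and C3, while C8 bears the chlorine atom and N2, and C3 keeps its hydrogen atom.

Electronic energies in the gas phase, barriers from the separated molecules; both levels on geometries from B3LYP-D3(BJ)/def2-SVP.

-8.1 kcal/mol: by so much this step's barrier moves from B3LYP/def2-SVP, 18.9 kcal/mol, to B3LYP-D3(BJ)/def2-SVP, 10.8 kcal/mol.

Eight of ten of the 226 steps of its class computed alike show a move between -9.7 kcal/mol and -6.2 kcal/mol, with a median of -7.9 kcal/mol: this step lies inside that span.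

A next step of this class computed alike: its barrier at B3LYP/def2-SVP plus the class's median, give or take 1.8 kcal/mol, is what to expect at B3LYP-D3(BJ)/def2-SVP: it held in eight of ten or more of these steps.

For this step the sum is 11.0 kcal/mol and the barrier at B3LYP-D3(BJ)/def2-SVP 10.8 kcal/mol: 0.2 kcal/mol apart, within the allowance.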